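Bonds to make and break, by label, read straight off the drawing: `Fc1cc(F)cc([N+:2]([CH-:7][CH:8]=[CH2:1])=[CH2:4])c1>>Fc1cc(F)cc([N:2]2[CH:7]=[CH:8][CH2:1][CH2:4]2)c1`. As drawn, from left to right, this step is a 1,5-electrocyclisation of a C-vinyl azomethine ylide.

Now the account, bond by bond. C4-C1 forms, and it is the one new bond of the step. N2-C4 drops to a single bond. C8-C1 drops to a single bond. C7-C8 rises to a double bond. As drawn, nothing breaks: every atom keeps the neighbours it had, and one link is added.

The reactant, walked along its chain. Start at C4: a methylene end, double-bonded to N2, with two hydrogens and no other group. N2 carries the formal plus charge and has three neighbours: C4, C7 and the aryl ring. C7 carries the formal minus charge and one hydrogen, and is single-bonded to both N2 and C8. C8 has one hydrogen and is double-bonded to C1, and C1 is a methylene end as well. So the chain C4, N2, C7, C8, C1 counts five atoms, with a methylene group at each end, and those two ends are the atoms that join.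

What the step bears at the reacting atoms: the aryl group on N2 is a phenyl ring with two fluorines, one on each position meta to the carbon bonded to N2, and both ortho positions hold hydrogen. That is the one substituent on the chain. C1, C4, C7 and C8 carry hydrogens and their chain neighbours alone.

The product is neutral as drawn, with no formal charges. It holds a five-membered ring of one nitrogen and four carbons, a dihydropyrrole with the same difluorophenyl group on its nitrogen. Walking round it: N2 to C7, C7 double-bonded to C8, C8 to C1, C1 to C4, C4 back to N2. C1 and C4 are methylene groups of the ring, with two hydrogens each, and C7 and C8 keep one hydrogen each.

A path was followed from the saddle point down to both ends, and the question for these notes is how far C4-C1 has come at that saddle point.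

Energies are electronic, at B3LYP-D3(BJ)/def2-SVP in the gas phase, counted from the minimum at the reactant end of the path; how far a bond has come means the share made of its change in Wiberg bond order between the path's two ends. 8.1 kcal/mol is the barrier, -45.6 kcal/mol the reaction energy. The saddle point has C4-C1 at 2.51 Å (bond order 0.43). 30%: so far the forming bond has come at the saddle point; over 95 steps of the class, computed alike, the median is 31%, and the middle eight tenths run from 30% to 33%: this step lies at the lower edge of that span, within a point of its end. Up to a reaction energy of -40.9 kcal/mol, their median, these steps make up the more downhill half, with saddle points at a median of 31%; the other half at 32%: within a point of each other: in this class the two halves do not part; this step is of the more downhill half. From class to class: of the 154 classes computed alike, the third whose median reaction energies are the most downhill (-108.0 kcal/mol to -35.0 kcal/mol) has its classes' saddle points at a median of 26%, the middle third 39%, the third at the uphill end (-10.0 kcal/mol to +38.3 kcal/mol) 51%; this step's class, at -40.9 kcal/mol, is of the first third; for related steps textbooks know this direction, the more downhill the earlier the saddle point, as the Hammond postulate. On a next step of this step's class allow for 2 points to either side of the class's median: eight of ten or more of its steps lie within that.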